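When a diene with two methylene ends meets an alkyne with two different ends, which alkyne carbon bonds to which methylene?

The diene is `CS(=O)(=O)[C:8]([CH:1]=[CH2:9])=[CH2:5]`. C8 carries the methylsulfonyl group and a double bond to C5, C1 is double-bonded to C9, and a single bond joins C1 and C8. The alkyne is `O=[N+]([O-])[C:2]#[C:4]C(F)(F)F`, with the nitro group on C2 and the trifluoromethyl group on C4. C5 and C9 are the two ends of the diene, and C2 and C4 are the two carbons that can reach them.

So the fork has two branches, and each branch makes two new bonds. On the para path, drawn as `CS(=O)(=O)[C:8]([CH:1]=[CH2:9])=[CH2:5].O=[N+]([O-])[C:2]#[C:4]C(F)(F)F>>CS(=O)(=O)[C:8]1=[CH:1][CH2:9][C:2]([N+](=O)[O-])=[C:4](C(F)(F)F)[CH2:5]1`, C9-C2 and C5-C4 form. C2, with its nitro group, then stands opposite C8 in the new ring. On the meta path, drawn as `CS(=O)(=O)[C:8]([CH:1]=[CH2:9])=[CH2:5].O=[N+]([O-])[C:2]#[C:4]C(F)(F)F>>CS(=O)(=O)[C:8]1=[CH:1][CH2:9][C:4](C(F)(F)F)=[C:2]([N+](=O)[O-])[CH2:5]1`, C9-C4 and C5-C2 form, and C2 stands two bonds from C8, through C5. Either way the product holds a ring of six carbon atoms. C1-C8 rises to a double bond, C9-C1 and C8-C5 each drop to a single bond, and the triple bond between C2 and C4 becomes a double bond.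

That leaves three questions. How far have the new bonds come at each transition state? What barrier does each path have? And what separates the two saddle points?

Take the para path. Its transition state closes a ring of six reacting atoms and shows 2.41 Å for C9-C2 and 2.38 Å for C5-C4 at the para transition state. How far have those two bonds come? Bond orders are Wiberg bond orders in the IAO basis, at B3LYP-D3(BJ)/def2-SVP. C9-C2 stands at 19% of its change in bond order at the para transition state, and C5-C4 stands at 22% of its change in bond order.

The meta path also closes a ring of six reacting atoms, with 2.36 Å for C9-C4 and 2.42 Å for C5-C2 at the meta transition state. Measured by bond order, C9-C4 stands at 23% of its change in bond order, and C5-C2 stands at 19% of its change in bond order.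

What does it take to reach these two structures? The level is ωB97M-V/def2-TZVP//B3LYP-D3(BJ)/def2-SVP in the gas phase, the energies are given in electronic energy and a barrier is counted from the separated molecules, unless something else is named. Each path now comes to its barrier: the barrier in electronic energy above the separated molecules at ωB97M-V/def2-TZVP//B3LYP-D3(BJ)/def2-SVP in the gas phase on the meta path, 7.6 kcal/mol, and that on the para path, 7.9 kcal/mol, are about the same.

Does the gap give either path the edge? In the calculation, the barrier in electronic energy above the separated molecules at ωB97M-V/def2-TZVP//B3LYP-D3(BJ)/def2-SVP in the gas phase of the para path and that of the meta path lie 0.3 kcal/mol apart, which counts as about the same. The meta path and the para path lie too close to name a winner.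

What separates the two saddle points, then? Take the two new bonds of each structure in turn, by length. C5-C2 at the meta transition state, 2.42 Å, is longer than C9-C4, 2.36 Å. C9-C2 at the para transition state, 2.41 Å, and C5-C4, 2.38 Å, are about the same.

Does the bond order tell the same pairs apart? For the two structures in turn, C9-C4 and C5-C2 are about equally far along at the meta transition state, and C5-C4 and C9-C2 are about equally far along at the para transition state.

Where along the reaction do the two saddle points stand? The transition state is early in both paths.

Do the products tell the two branches apart? Both are six-membered rings carrying the same three groups, with the nitro and trifluoromethyl groups exchanged between C2 and C4 in their positions relative to C8. In the calculation, the reaction energy in electronic energy between the separate, relaxed molecules of the two sides at ωB97M-V/def2-TZVP//B3LYP-D3(BJ)/def2-SVP in the gas phase on the meta path, -87.7 kcal/mol, and that on the para path, -87.6 kcal/mol, are about the same.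

The geometry optimisations carry barriers of their own: the barrier in electronic energy above the separated molecules at B3LYP-D3(BJ)/def2-SVP in the gas phase on the meta path, 1.7 kcal/mol, and that on the para path, 2.3 kcal/mol, are about the same.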